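Start with what sits at the reacting atoms, as drawn: `C/[N:4]=[CH:2]/[C:7](C1CC1)=[CH:8]\[O:6][SiH:1](C)C>>C[N:4](/[CH:2]=[C:7](/C1CC1)[CH:8]=[O:6])[SiH:1](C)C`. The step drawn here, read from left to right, is a 1,5-shift of a silyl group from oxygen to nitrogen. In the reactant, Si1 carries one hydrogen and two methyl groups, and its remaining bond goes to the oxygen O6. O6 is joined to C8, a carbon bearing one hydrogen, and C8 is double-bonded to C7. C7 carries a cyclopropyl group and is joined by a single bond to C2. C2 bears one hydrogen and is double-bonded to the imine nitrogen N4, which carries a methyl group. The chain from O6 through C8, C7 and C2 links the oxygen to N4. Going to the product, O6-Si1 breaks and N4-Si1 forms. C8-O6 rises to a double bond and C7-C8 drops to a single bond. C2-C7 rises to a double bond and N4-C2 drops to a single bond. The product is an aldehyde at C8, and N4 now bears the methyl group, Si1 and C2 through three single bonds. Barriers from the reactant at its lowest located minimum, in electronic energy, in the gas phase, on geometries optimised at B3LYP-D3(BJ)/def2-SVP. This step's barrier is 8.8 kcal/mol at B3LYP/def2-SVP and 5.0 kcal/mol at B3LYP-D3(BJ)/def2-SVP: it moves by -3.8 kcal/mol. In its class, 38 steps computed alike, the same change comes to -1.7 kcal/mol in the median and to between -4.1 kcal/mol and -1.0 kcal/mol in eight of ten: this step lies inside that span. In size the class's median move, -1.7 kcal/mol, stays under the allowance, so the allowance matters more; for a next step of this class computed alike, add the class's median to its barrier at B3LYP/def2-SVP and allow 2.4 kcal/mol either way for the barrier at B3LYP-D3(BJ)/def2-SVP: in the class itself that held for eight of ten or more of the steps. Left as they are, this step's two barriers are 3.8 kcal/mol apart; the class's median added gives a sum of 7.1 kcal/mol, 2.1 kcal/mol away: within the allowance. None of the 38 steps counted is this step.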